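`C[C:3](=O)[O:9]/[CH:7]=[C:8](/CC#N)[C:1](C)=[O:4]>>C[C:3](=O)[O:4]/[C:1](C)=[C:8](/CC#N)[CH:7]=[O:9]`

`C[Si](C)(C)O/[C:8](=[CH:7]/[O:9][C:3](C)=O)[C:1](C)=[O:4]>>C[Si](C)(C)O/[C:8]([CH:7]=[O:9])=[C:1](\C)[O:4][C:3](C)=O`

As drawn, from left to right, either reaction is a 1,5-shift of an acyl group between the two oxygens of an enol ester of a 1,3-dicarbonyl compound.

The two structures differ at one position: the cyanomethyl member carries a cyanomethyl group on C8, bound through its methylene carbon, and the trimethylsiloxy member carries a trimethylsiloxy group there, bound through its oxygen. All other atoms of the two reactants are the same. Each reactant is an enol acetate: the acetyl carbon C3 is bonded to O9, O9 to the alkene carbon C7, which bears one hydrogen, and C7 is double-bonded to C8. C8 also carries C1, the carbonyl carbon of a methyl ketone, whose oxygen is O4. In both members O4-C3 forms and O9-C3 breaks. In the same step C1-C8 rises to a double bond and C7-O9 rises to a double bond, while O4-C1 drops to a single bond and C8-C7 drops to a single bond. The varied group stands on C8, an atom in neither O4-C3 nor O9-C3, and C8 is an end of both C1-C8 and C8-C7. Each product is again an enol acetate, with the acetyl group on O4 and the alkene between C1 and C8; C7 is now an aldehyde carbon, with O9 as its oxygen.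

The two barriers have one kind of zero: the reactant at its lowest located minimum; gaps of 1.0 kcal/mol or less are left uncalled; one set of geometries, from B3LYP-D3(BJ)/def2-SVP, serves both levels; the kind of energy and the medium stay the same throughout: electronic energy, in the gas phase. At B3LYP/def2-SVP the barrier is 19.6 kcal/mol for the cyanomethyl member and 21.3 kcal/mol for the trimethylsiloxy member: the two lie 1.7 kcal/mol apart, and the cyanomethyl member has the lower barrier. At B3LYP-D3(BJ)/def2-SVP the calculation gives 18.0 kcal/mol for the cyanomethyl member and 18.6 kcal/mol for the trimethylsiloxy member; the gap, 0.6 kcal/mol, is too close to call. The change from B3LYP/def2-SVP to B3LYP-D3(BJ)/def2-SVP moves the cyanomethyl member's barrier by -1.6 kcal/mol and the trimethylsiloxy member's by -2.7 kcal/mol; taken as the trimethylsiloxy member's barrier less the cyanomethyl member's, the gap is +1.7 kcal/mol at B3LYP/def2-SVP and +0.6 kcal/mol at B3LYP-D3(BJ)/def2-SVP, a move of 1.1 kcal/mol. For the 311 pairs counted in this class, which 235 reactions make up, a single barrier moves by a median of 0.6 kcal/mol, the gap of a pair by a median of 0.2 kcal/mol, signs left aside; eight of ten gaps keep within 1.0 kcal/mol; of the 179 pairs whose gap is called at B3LYP/def2-SVP, the order is kept at B3LYP-D3(BJ)/def2-SVP by 159, turned round by none and too close to call for 20; this pair is among those counted. For a further pair of this class, the gap at B3LYP-D3(BJ)/def2-SVP is usually found within 1.0 kcal/mol of the gap at B3LYP/def2-SVP; against a gap's 0.2 kcal/mol, a barrier's own median move is 0.6 kcal/mol: twice as much or more; how true either level is lies outside these numbers. For this pair the gap's move is 1.1 kcal/mol: beyond the 1.0 kcal/mol of eight in ten; and the order that is called at B3LYP/def2-SVP cannot be called at B3LYP-D3(BJ)/def2-SVP.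

How often such an estimate holds was counted on some computed cases of the class; for further cases it may hold less often.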